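`CC(C)(C)[CH:3]=[CH2:10].C[C:1](=[O:8])[O:4][OH:9]>>CC(C)(C)[C@@H:3]1[CH2:10][O:9]1.C[C:1]([OH:8])=[O:4]`

`C[Si](C)(C)O[CH:3]=[CH2:10].C[C:1](=[O:8])[O:4][OH:9]>>C[Si](C)(C)O[C@H:3]1[CH2:10][O:9]1.C[C:1]([OH:8])=[O:4]`

One class holds both reactions shown: taken from left to right as drawn, either one is an epoxidation of an alkene by a peracid (the Prilezhaev reaction).

One swap separates the two: the tert-butyl group of the tert-butyl member is a trimethylsiloxy group in the trimethylsiloxy member, on C3 in both. Left-hand side of each: a terminal alkene, with C3 double-bonded to the methylene end C10, plus the peracid, whose chain runs from C1 through O4 and O9 to H9, with O8 double-bonded to C1. Right-hand side of each: an epoxide and acetic acid. The epoxide is a three-membered ring of two carbons and one oxygen. Its ring atoms are C3, C10 and O9. New on the right: C10-O9, C3-O9 and H9-O8. Gone from the left: O9-H9 and O9-O4. C10-C3 drops to a single bond, C1-O8 drops to a single bond, and O4-C1 rises to a double bond. The acid's carbonyl oxygen is O4, its hydroxyl oxygen O8. The changed group sits directly on C3, an atom whose bonds change: on an alkene carbon on the left, on a ring carbon of the epoxide on the right. In the tert-butyl member the atom attached to C3 is the group's central carbon; in the trimethylsiloxy member it is the group's oxygen, with silicon one atom out.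

Only the level changes; the reaction energies stay electronic and in the gas phase; the four numbers rest on the structures optimised at B3LYP-D3(BJ)/def2-SVP; which member has the lower, that is the more negative, reaction energy is said only for differences above 1.0 kcal/mol; for both members the reaction energy is taken between the separate, relaxed molecules of the two sides, right-hand side less left-hand side.

At B3LYP-D3(BJ)/def2-SVP, -49.1 kcal/mol is computed as the reaction energy of the tert-butyl member, -50.1 kcal/mol as that of the trimethylsiloxy member: too close to call, the difference being 1.0 kcal/mol.

At ωB97M-V/def2-TZVP the reaction energy of the tert-butyl member is -50.5 kcal/mol and that of the trimethylsiloxy member -51.8 kcal/mol: the trimethylsiloxy member is lower in reaction energy by 1.3 kcal/mol.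

Run the trimethylsiloxy member's reaction forwards and the tert-butyl member's backwards, on paper: the energy of that exchange is the trimethylsiloxy member's reaction energy less the tert-butyl member's.

Putting ωB97M-V/def2-TZVP in place of B3LYP-D3(BJ)/def2-SVP shifts the tert-butyl member's reaction energy by -1.4 kcal/mol and the trimethylsiloxy member's by -1.7 kcal/mol: the difference goes from -1.0 kcal/mol to -1.3 kcal/mol, a change of 0.3 kcal/mol.

In this class, where 570 pairs of 412 reactions are counted, a pair's difference changes by a median of 0.2 kcal/mol, against 1.8 kcal/mol for a reaction energy alone, both as sizes; in eight pairs out of ten the change is 0.5 kcal/mol or less; a lower member can be named at B3LYP-D3(BJ)/def2-SVP in 314 pairs: at ωB97M-V/def2-TZVP the same member is lower in 289, the other in none, and the call is too close in 25; the pairs counted for the class include this pair.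

Given a further pair from this class, take the difference at ωB97M-V/def2-TZVP to be its value at B3LYP-D3(BJ)/def2-SVP: within 0.5 kcal/mol of that value eight times out of ten; the lower member stays the lower in 289 of 314 pairs that can be ranked; for a single reaction energy the median shift is 1.8 kcal/mol: at least twice a difference's 0.2 kcal/mol; the counts compare one setting with the other and give no verdict on either level.

The rule, applied to this pair, misses by 0.3 kcal/mol, within the 0.5 kcal/mol allowed; and a ranking is possible at ωB97M-V/def2-TZVP (the trimethylsiloxy member lower) but not at B3LYP-D3(BJ)/def2-SVP.

How often such an estimate holds was counted on some computed cases of the class; for further cases it may hold less often.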